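`C/[CH:4]=[CH:2]\[CH:6]=[CH2:1].c1coc([CH:8]=[O:9])n1`

The ring where the bonds change has six atoms: C1, C6, C2 and C4 of the diene `C/[CH:4]=[CH:2]\[CH:6]=[CH2:1]`, then C8 and O9, the carbonyl carbon and oxygen of `c1coc([CH:8]=[O:9])n1`. C4 carries the methyl group and C1 is the bare methylene end of the diene. C8 carries the five-membered ring with its nitrogen and oxygen. Each diene end can take either carbonyl atom, and that is the fork.

One pairing is the meta one, drawn as `C/[CH:4]=[CH:2]\[CH:6]=[CH2:1].c1coc([CH:8]=[O:9])n1>>C[C@H:4]1[CH:2]=[CH:6][CH2:1][C@@H:8](c2ncco2)[O:9]1`: C1-C8 forms and C4-O9 forms. The other is the ortho one, drawn as `C/[CH:4]=[CH:2]\[CH:6]=[CH2:1].c1coc([CH:8]=[O:9])n1>>C[C@H:4]1[CH:2]=[CH:6][CH2:1][O:9][C@H:8]1c1ncco1`: C4-C8 forms and C1-O9 forms. In both pairings two bonds form, C8-O9 drops to a single bond, C2-C6 rises to a double bond, and C1-C6 and C2-C4 drop to single bonds. Either way the product is a six-membered ring holding one oxygen. In the meta product O9 stands between C4 and C8; in the ortho product C4 and C8 are neighbours. Each pairing also goes by two names, exo and endo, giving four paths. The two products just drawn are the exo ones; the endo meta product is `C[C@H]1C=CC[C@H](c2ncco2)O1` and the endo ortho product is `C[C@@H]1C=CCO[C@H]1c1ncco1`.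

Open questions for later me. How long are the forming bonds at each transition state? How high is each barrier? Where on the path does each saddle point stand? What charge do the two diene ends carry in each pairing?

Geometry now, meta pairing: the optimised structure has C1-C8 at 2.14 Å and C4-O9 at 2.00 Å at the transition state of the exo meta path. Its endo partner shows C1-C8 at 2.10 Å and C4-O9 at 2.01 Å at the transition state of the endo meta path. Over to the ortho pairing: the calculation has C4-C8 at 2.12 Å and C1-O9 at 1.96 Å at the transition state of the exo ortho path. Its endo partner shows C4-C8 at 2.09 Å and C1-O9 at 1.97 Å at the transition state of the endo ortho path.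

Now the energies. Here the level is ωB97M-V/def2-TZVP//B3LYP-D3(BJ)/def2-SVP in the gas phase, energies are told in electronic energy and a barrier is measured from the separated molecules, save where something else is named. The meta pairing comes to a 26.6 kcal/mol barrier in electronic energy above the separated molecules at ωB97M-V/def2-TZVP//B3LYP-D3(BJ)/def2-SVP in the gas phase on the exo meta path. Its endo partner has a 25.3 kcal/mol barrier in electronic energy above the separated molecules at ωB97M-V/def2-TZVP//B3LYP-D3(BJ)/def2-SVP in the gas phase on the endo meta path. The ortho pairing comes to a 28.5 kcal/mol barrier in electronic energy above the separated molecules at ωB97M-V/def2-TZVP//B3LYP-D3(BJ)/def2-SVP in the gas phase on the exo ortho path. Its endo partner has a 26.3 kcal/mol barrier in electronic energy above the separated molecules at ωB97M-V/def2-TZVP//B3LYP-D3(BJ)/def2-SVP in the gas phase on the endo ortho path.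

Put the two endo paths next to each other: the barrier in electronic energy above the separated molecules at ωB97M-V/def2-TZVP//B3LYP-D3(BJ)/def2-SVP in the gas phase of the endo ortho path and that of the endo meta path lie 1.0 kcal/mol apart, which counts as about the same. The endo meta path and the endo ortho path lie too close to name a winner. For the whole set of four, the highest barrier in electronic energy above the separated molecules at ωB97M-V/def2-TZVP//B3LYP-D3(BJ)/def2-SVP in the gas phase in the series is 28.5 kcal/mol, on the exo ortho path. The spread comes out as a range of 3.2 kcal/mol between the lowest and the highest value of the barrier in electronic energy above the separated molecules at ωB97M-V/def2-TZVP//B3LYP-D3(BJ)/def2-SVP in the gas phase in the series. Inside the meta pairing, the barrier in electronic energy above the separated molecules at ωB97M-V/def2-TZVP//B3LYP-D3(BJ)/def2-SVP in the gas phase on the exo meta path, 26.6 kcal/mol, is higher than that on the endo meta path, 25.3 kcal/mol. Across the pairings, the barrier in electronic energy above the separated molecules at ωB97M-V/def2-TZVP//B3LYP-D3(BJ)/def2-SVP in the gas phase on the exo meta path, 26.6 kcal/mol, and that on the endo ortho path, 26.3 kcal/mol, are about the same.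

Back to the saddle points, with a note on terms: by bond order is meant the Wiberg bond order in the IAO basis, by charge the IAO charge, at B3LYP-D3(BJ)/def2-SVP. Where does each one stand on its path? The transition state of the exo meta path is early, and the transition state of the exo ortho path is central. For the endo pair, the transition state of the endo meta path is central, and the transition state of the endo ortho path is central. How do the two new bonds compare on the exo paths? At the transition state of the exo meta path, C1-C8 and C4-O9 are about equally far along, and C4-C8 and C1-O9 are about equally far along at the transition state of the exo ortho path.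

Then the charges on the diene ends. The exo form of the meta pairing carries -0.30 e on C1 at the transition state of the exo meta path and 0.05 e on C4. Its endo partner carries -0.28 e on C1 at the transition state of the endo meta path and 0.04 e on C4. On the ortho side, the exo form carries -0.11 e on C1 at the transition state of the exo ortho path and -0.13 e on C4. Its endo partner carries -0.12 e on C1 at the transition state of the endo ortho path and -0.12 e on C4.

Now the products against the starting molecules, in rising order of the reaction energy in electronic energy between the separate, relaxed molecules of the two sides at ωB97M-V/def2-TZVP//B3LYP-D3(BJ)/def2-SVP in the gas phase: the exo meta path, -30.8 kcal/mol, and the endo meta path, -30.5 kcal/mol, about the same; the endo ortho path, -27.9 kcal/mol; the exo ortho path, -26.5 kcal/mol.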